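What did the forecaster first think on seeing `C1Cc2[cH:6][cH:1][c:7](cc2CN1C(=O)c1cc(ccc1)N1CCC(Cc2ccccc2)CC1)OS(=O)(=O)N.[CH3:4]>>c1c(cc(cc1)N1CCC(Cc2ccccc2)CC1)C(=O)N1CCC2=[CH:6][C@@H:1]([CH3:4])[C:7](OS(=O)(=O)N)C=C2C1`? The forecaster thought that the methyl radical would strike ring carbon C1 and leave an unpaired electron spread over the ring. The drawing shows an addition of a small carbon radical to a ring carbon of a six-membered aromatic ring. As drawn, C1 carries a hydrogen and lies between C6 and C7, and C7 bears the sulfamate oxygen. The new bond in the drawing is C1-C4, and in the product C1 is a saturated ring carbon.

What has to be known before a barrier can be estimated? The first need is the balance of the step. The forecaster reasoned that the loss of ring stabilisation would be largely repaid by the new sigma bond. It expected a moderately downhill step with an early transition state.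

Does the sulfamate group alter that balance? The forecaster reasoned that the oxygen on C7 could offer slight help through its lone pairs. It thought that the sulfonyl part would weaken this donation. The electronic barrier should therefore lie close to that for adding methyl to plain benzene. Zero-point changes should add slightly to it. The forecaster reasoned that the main contribution to the free energy barrier would be the translational and rotational entropy lost when two species combine.

What should the forming bond look like at the saddle point? The forecaster expected an early transition state to have a long C1-C4 bond.

Before any energy can be weighed, its basis must be plain: values are gas-phase free energy (low modes treated after Grimme, 298 K, 1 atm), measured from the separated molecules. The origin of both geometries and energies is OrbMol v2, a neural network potential.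

How high is the climb? The computation returns a 22.5 kcal/mol barrier. The blind forecast of 17.5 kcal/mol for the barrier lay 5.0 kcal/mol too low. The path was traced from a single starting conformer.

How do the two sides of the drawing compare? The step carries a reaction energy of -2.3 kcal/mol, between the isolated, relaxed molecules of the two sides.

What happens in the ring around C1? The ring offers a C7-C1 distance of 1.38 Å at the reactant end of the path and a C1-C6 distance of 1.38 Å at the reactant end. Next comes a C7-C1 distance of 1.41 Å at the saddle, beside a C1-C6 length of 1.42 Å at the saddle. The ring then shows C7-C1 of length 1.50 Å at the path's end and a C1-C6 distance of 1.50 Å at the end of the path.

And the new bond itself? The optimised structures give a C1-C4 distance of 1.54 Å at the product end of the path. Against that stands a C1-C4 distance of 2.16 Å at the saddle. The forecast of 2.29 Å for C1-C4 proved 0.13 Å too long. The potential was trained to match ωB97M-V in def2-TZVPD. A correction fitted to DFT on steps of this kind raised the energy of the separated reactants by four tenths of a kcal/mol.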